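Bond ledger for `C/[CH:9]=[N:4]\O.C=[N:8][C:3](=C)C>>C=[N:8][CH:9](C)[N:4](O)[C:3](=C)C`: N8-C9 forms, C3-N4 forms, C3-N8 breaks, and C9-N4 drops to a single bond. That makes two bonds formed and one broken. Reading the structures: C3 starts out bonded to N8 and carries a methylene end and a methyl group. C3 ends up bonded to N4 and still carries both groups. N8 keeps its methylene end and is now bonded to C9. C9 keeps its methyl group and its link to N4, so the product has both nitrogens on C9. N4 keeps its hydroxyl group throughout.

At the saddle point the reacting atoms C3, N4, C9 and N8 form a ring of four atoms. Note for later: the saddle point and the minima on both sides were optimised at B3LYP-D3(BJ)/def2-SVP, and every other level here is a single point on those geometries. Two open questions: how high is this saddle point above the starting molecules, and how far does that number differ from level to level?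

Convention for everything that comes next: barriers are counted from the separated molecules; unless something else is named they are given in electronic energy, in the gas phase, at B3LYP-D3(BJ)/def2-SVP. For this step the calculation finds a barrier of 56.6 kcal/mol in electronic energy above the separated molecules at B3LYP-D3(BJ)/def2-SVP in the gas phase.

Next level: the same name with the dispersion term left out. On those geometries the calculation comes to a barrier of 63.7 kcal/mol in electronic energy above the separated molecules at B3LYP/def2-SVP//B3LYP-D3(BJ)/def2-SVP in the gas phase. Written as a shift, at B3LYP-D3(BJ)/def2-SVP, in electronic energy, the D3(BJ) dispersion term lowers the barrier, counted from the separated molecules, by 7.0 kcal/mol.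

Now the two levels with other names, taken one at a time. On those geometries the first of them arrives at a barrier of 61.5 kcal/mol in electronic energy above the separated molecules at M06-2X/def2-TZVP//B3LYP-D3(BJ)/def2-SVP in the gas phase. Set against B3LYP-D3(BJ)/def2-SVP, M06-2X/def2-TZVP//B3LYP-D3(BJ)/def2-SVP raises the barrier, counted from the separated molecules, by 4.9 kcal/mol, both in electronic energy in the gas phase.

Then the second of them. On the same geometries the calculation comes out at a barrier of 61.7 kcal/mol in electronic energy above the separated molecules at ωB97M-V/def2-TZVP//B3LYP-D3(BJ)/def2-SVP in the gas phase. Set against B3LYP-D3(BJ)/def2-SVP, ωB97M-V/def2-TZVP//B3LYP-D3(BJ)/def2-SVP raises the barrier, counted from the separated molecules, by 5.0 kcal/mol, both in electronic energy in the gas phase.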